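Start with the drawn reactant, `C([NH:2][CH:4]=[O:6])[CH2:1][OH:9]`. It carries a formyl group on nitrogen N2, made of C4 and its oxygen O6, and at the other end of a two-carbon chain a primary alcohol, where C1 bears the hydrogen H1 and the oxygen O9 bears H9. The product, `C([NH:2][CH2:4][OH:6])[CH:1]=[O:9]`, has the two ends swapped in oxidation state. C1 is now an aldehyde carbon and C4 is a carbon with a hydroxyl group on it, still attached to N2.

Reading one drawing against the other tells which bonds must change. C1-H1 breaks and C4-H1 forms, which moves that hydrogen from carbon to carbon. O9-H9 breaks and O6-H9 forms, which moves the other hydrogen from oxygen to oxygen. O9-C1 rises to a double bond, and C4-O6 drops to a single bond. At the saddle point six of the named atoms, C1, H1, C4, O6, H9 and O9, make up a ring, while N2 stands outside it.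

The saddle point and the minima on either side of it were optimised at B3LYP-D3(BJ)/def2-SVP, and the other two levels are single points on those structures. How high is the climb for moving two hydrogens across this molecule, and by how much does the answer differ from one level to the next?

A word on conventions comes before any energy: what follows is electronic energy at B3LYP-D3(BJ)/def2-SVP in the gas phase wherever nothing else is named, with each barrier counted from the minimum at the reactant end of the path.

The shifts come ahead of the barriers themselves. For this saddle point, going from B3LYP-D3(BJ)/def2-SVP to M06-2X/def2-TZVP//B3LYP-D3(BJ)/def2-SVP, in electronic energy in the gas phase, raises the barrier, counted from the minimum at the reactant end of the path, by 2.6 kcal/mol. Taking the other single-point level in turn, going from B3LYP-D3(BJ)/def2-SVP to ωB97M-V/def2-TZVP//B3LYP-D3(BJ)/def2-SVP, in electronic energy in the gas phase, raises the barrier, counted from the minimum at the reactant end of the path, by 1.6 kcal/mol.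

Now the barriers, in the same order of levels: keeping the structures of the saddle point and of the minima on both sides as B3LYP-D3(BJ)/def2-SVP gave them, the barrier in electronic energy above the minimum at the reactant end of the path in the gas phase is 61.3 kcal/mol at B3LYP-D3(BJ)/def2-SVP, 63.9 kcal/mol at M06-2X/def2-TZVP and 62.9 kcal/mol at ωB97M-V/def2-TZVP.

What does the swap of oxidation states cost between the two minima? At the geometry's own level the calculation finds a reaction energy in electronic energy between the minima at the two ends of the path at B3LYP-D3(BJ)/def2-SVP in the gas phase that comes to 26.4 kcal/mol. The next level yields a reaction energy in electronic energy between the minima at the two ends of the path at M06-2X/def2-TZVP//B3LYP-D3(BJ)/def2-SVP in the gas phase that comes to 23.9 kcal/mol. The remaining one returns a reaction energy in electronic energy between the minima at the two ends of the path at ωB97M-V/def2-TZVP//B3LYP-D3(BJ)/def2-SVP in the gas phase that comes to 24.1 kcal/mol.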